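I start at the reactant, `O=[CH:2][O:6][CH2:7][C:4](=[O:9])[NH2:3]`, with every bond still as drawn. I read the chain. The formyl carbon C2 hangs on the ester oxygen O6. O6 is bonded to the methylene carbon C7. C7 is bonded to the amide carbon C4. C4 carries the carbonyl oxygen O9 and the amino nitrogen N3.

Now the products. One is formaldehyde, `[O:6]=[CH2:7]`, made of O6 and C7. The other is `O=[CH:2][O+:9]=[C-:4][NH2:3]`, in which the formyl group sits on O9, with a formal positive charge on O9 and a formal negative charge on C4.

I list what must happen. O9-C2 forms. O6-C2 breaks. C4-C7 breaks. That moves the formyl group from one oxygen to the other and releases the O6 and C7 unit. I count the reacting atoms: C2, O6, C7, C4, O9. They make a ring of five atoms at the transition state.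

My questions are these. Do the three bonds change at once, or one after the other? Where on the path does the transition state lie? How high is the barrier?

I need conventions before any number. For the energies, barriers are counted from the minimum at the reactant end of the path; unless something else is named they are given in electronic energy, in the gas phase, at B3LYP-D3(BJ)/def2-SVP. For the bonds, the bond orders are of Wiberg's kind, in the IAO basis.

I look at the start of the stretch. What I want to see is how far O9 stands from C2, and whether the two bonds to be broken are still whole. The calculation gives a clear snapshot: 1% into the stretch of the path in which the bonds change, the electronic energy at B3LYP-D3(BJ)/def2-SVP in the gas phase stands at 9.0 kcal/mol above the minimum at the reactant end of the path; O9-C2 is 2.30 Å long (bond order 0.07), C4-C7 is 1.54 Å long (0.93), O6-C2 is 1.38 Å long (1.00).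

Next I ask about the sequence. The formyl carbon has one oxygen arriving and one oxygen leaving. Along the path O6-C2 and O9-C2 change together. That settles the transfer of the formyl group. What about the carbon-carbon bond? According to the calculation, along the path O9-C2 changes before C4-C7.

Now the top of the path. According to the calculation, the transition state comes at 74% of the stretch of the path in which the bonds change. I go to a point right beside it and look at all three bonds again, the carbon-carbon bond above all. There, 75% into the stretch of the path in which the bonds change, the electronic energy at B3LYP-D3(BJ)/def2-SVP in the gas phase stands at 69.0 kcal/mol above the minimum at the reactant end of the path; O9-C2 is 1.43 Å long (bond order 0.87), C4-C7 is 2.13 Å long (0.38), O6-C2 is 2.37 Å long (0.09).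

One question is left, the height of the climb. The path's own level gives a 69.0 kcal/mol barrier in electronic energy above the minimum at the reactant end of the path at B3LYP-D3(BJ)/def2-SVP in the gas phase. The second level, on the same geometry, gives a 69.8 kcal/mol barrier in electronic energy above the minimum at the reactant end of the path at ωB97M-V/def2-TZVP//B3LYP-D3(BJ)/def2-SVP in the gas phase.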